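Reading `C[C:1]#[CH:7].c1coc(O[BH:5]Oc2ccco2)c1>>C/[CH:1]=[CH:7]/[B:5](Oc1ccco1)Oc1ccco1` from the reacting atoms outward: C1 carries a methyl group and C7 carries one hydrogen, so the two ends of the triple bond in propyne differ, one bearing a carbon substituent and the other a hydrogen. B5 carries H5 and two identical furyloxy groups. In each of these groups an oxygen links boron to a five-membered furan ring of four carbons and one oxygen, at the ring carbon adjacent to the ring oxygen. B5 is bonded to three atoms in the borane, and neither partner is drawn with a formal charge.

The step drawn here, read from left to right, is a hydroboration of an alkyne by a free monomeric borane, boron and hydrogen adding to one side over four centres.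

The four centres are C1, C7, B5 and H5. Two bonds form and one breaks. B5 bonds to the terminal carbon, and C7-B5 is the new bond there. The B5-H5 bond breaks, and H5 ends up on the methyl-bearing carbon through the new C1-H5 bond. C7-C1 is drawn triple in the alkyne and double in the product. What is new in the product is an alkenyl borane: C7 now bears boron and its original hydrogen, C1 bears the former H5 and the methyl group, and B5 is bonded to C7 and the two furyloxy oxygens. Across the double bond the methyl group and boron are drawn trans, which places H5 and boron on the same side.

Harmonic frequencies, geometries and energies all come from B3LYP-D3(BJ)/def2-SVP; ideal gases, 1 atm each, 298.15 K; both barriers are heights above the separated molecules; throughout this class two molecules meet at the saddle point. To the electronic barrier are added the changes in zero-point energy and thermal enthalpy and the entropy term, which is minus the temperature times the change in entropy. This step's correction, +11.2 kcal/mol, is the barrier in free energy, 29.5 kcal/mol, less the electronic barrier, 18.3 kcal/mol. By itself the entropy term is +11.5 kcal/mol: two molecules that moved freely are one unit at the saddle point, and that motion is now vibration. 126 of this class's steps give a median correction of +12.8 kcal/mol; their middle four fifths span +11.2 kcal/mol to +14.2 kcal/mol; the step told here lies at the lower end of that range. An estimate for a further step of the class: its electronic barrier and 12.8 kcal/mol on top, give or take 1.6 kcal/mol; at least four counted steps in five bear that out. Tried on this step: 18.3 kcal/mol and 12.8 kcal/mol add up to 31.1 kcal/mol; the calculation gives 29.5 kcal/mol: 1.6 kcal/mol off, inside the margin.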